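At the reactant end of the path stands one molecule, `C=[C:3](O)[O:5][C:8](=O)[NH2:9]`. Its carbon C3 carries a methylene group, a hydroxyl group and the oxygen O5. O5 is the bridge to the carbonyl carbon C8, and C8 in turn bears the amino nitrogen N9. The products are `O=[C:8]=[O:5]` and `C=[C:3](O)[NH2:9]`. Reading one side against the other gives the list of changes. C3-O5 breaks, C8-N9 breaks, and C3-N9 forms, so that the amino group ends on the carbon that held the bridging oxygen. O5 stays with C8 and leaves as part of the small product, where C8-O5 rises to a double bond. The four reacting atoms C3, O5, C8 and N9 close a ring of four atoms at the transition state.

Several things are open in this case. Where along the stretch of bond change does the transition state lie? How high is the barrier? Do the two bonds that break give way one after the other, and if so in which sequence?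

Two conventions are needed for what comes next. For the energies, the level is B3LYP-D3(BJ)/def2-SVP in the gas phase and the energies are given in electronic energy, unless something else is named; a barrier is counted from the minimum at the reactant end of the path. For the bonding, bond orders are Wiberg bond orders in the IAO basis and charges are IAO charges.

The place to begin is the start of the stretch, where the thing to look at is the distance between N9 and C3 set against the two bonds of the bridge: at 1% of the stretch of the path in which the bonds change the electronic energy at B3LYP-D3(BJ)/def2-SVP in the gas phase is 13.1 kcal/mol above the minimum at the reactant end of the path, with C3-N9 at 2.41 Å (bond order 0.02), C3-O5 at 1.40 Å (0.94), C8-N9 at 1.40 Å (1.09).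

The next matter is the top of the profile. In the calculation, the transition state comes at 42% of the stretch of the path in which the bonds change. The climb to it is a barrier in electronic energy above the minimum at the reactant end of the path at B3LYP-D3(BJ)/def2-SVP in the gas phase that comes to 57.5 kcal/mol. A single-point energy on the same geometries yields a barrier in electronic energy above the minimum at the reactant end of the path at ωB97M-V/def2-TZVP//B3LYP-D3(BJ)/def2-SVP in the gas phase that comes to 58.3 kcal/mol.

Beyond the top, attention goes to the four-membered arrangement as it comes apart. What there is to look at is the contact of N9 with its new partner C3, the state of the old bridge at O5, and the link that still ties N9 to C8. On the product side, at 75% of the stretch of the path in which the bonds change the electronic energy at B3LYP-D3(BJ)/def2-SVP in the gas phase is 18.7 kcal/mol above the minimum at the reactant end of the path, with C3-N9 at 1.49 Å (bond order 0.94), C3-O5 at 2.24 Å (0.03), C8-N9 at 1.76 Å (0.47).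

What remains is the sequence of the two breaking bonds, and the computed bond orders settle that much and only that much: along the path C3-O5 changes before C8-N9.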